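`C[C:6]([CH3:9])=[CH:1]/[C:3](C)=[N:4]/c1ccc(C#N)cc1>>C[C:6](=[CH2:9])/[CH:1]=[C:3](/C)[NH:4]c1ccc(C#N)cc1`

`CCC/[N:4]=[C:3](\C)[CH:1]=[C:6](C)[CH3:9]>>CCC[NH:4]/[C:3](C)=[CH:1]\[C:6](C)=[CH2:9]`

Read from left to right, both reactions drawn here are of one class: each is a [1,5] sigmatropic shift of hydrogen from a methyl group, cis to the imine carbon and facing the lone pair of nitrogen, to the nitrogen of a 1-azadiene, giving a dienamine.

Same in both: a chain of five heavy atoms running C9, C6, C1, C3, N4, with H9 sitting on C9 at one end and N4 at the other. C9 is one of the two methyl groups on C6, C1 carries one hydrogen, and C3 carries a methyl group of its own. So each reactant, in the 4-cyanophenyl member and the propyl member alike, is a carbon-carbon double bond between C6 and C1, joined through C1-C3 to an imine double bond between C3 and N4.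

Bond changes are identical for the two. H9-N4 forms and H9-C9 breaks. C9-C6 rises to a double bond, C6-C1 drops to a single bond, C1-C3 rises to a double bond, and C3-N4 drops to a single bond.

The one thing changed is the group on N4, an atom that gains a bond in this step, so the group stands directly on a reacting atom. In the 4-cyanophenyl member, N4 is attached to a carbon of a benzene ring, with the cyano group para to that carbon. In the propyl member, N4 is attached to the end carbon of a straight chain of three carbons.

Products: each member gives a dienamine. N4 now bears the former H9, C3 and its group, C9 is a methylene end, and the other methyl group remains on C6.

Both members' barriers are counted from the reactant at its lowest located minimum; both media use one set of geometries, optimised in the gas phase; the numbers compared are electronic energies at B3LYP-D3(BJ)/def2-SVP; a gap is called only where it is larger than 1.0 kcal/mol.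

In the gas phase one finds a barrier of 24.9 kcal/mol for the 4-cyanophenyl member and of 23.6 kcal/mol for the propyl member, a gap of 1.3 kcal/mol with the propyl member as the lower.

For the 4-cyanophenyl member the barrier in a conductor-like polarizable continuum model of acetonitrile is 25.0 kcal/mol, for the propyl member it is 23.7 kcal/mol; between the two lies a gap of 1.3 kcal/mol, the propyl member being the lower.

With the change of medium the 4-cyanophenyl member's barrier moves by +0.1 kcal/mol and the propyl member's by +0.1 kcal/mol: taken as the propyl member's barrier less the 4-cyanophenyl member's, the gap is -1.3 kcal/mol before the change and after, the same to the tenth.

Across 188 counted pairs of 146 reactions in this class, a gap moves by 0.4 kcal/mol in the median where a barrier moves by 0.5 kcal/mol (sizes alone), and by 0.9 kcal/mol or less in eight pairs of ten; of the 106 pairs whose gap is called in the gas phase, the order in the conductor-like model of acetonitrile is the same in 99, the reverse in none and too close to call in 7; this pair is one of those counted.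

Turning to a further pair of the class, what the gap is in the gas phase serves as the estimate in the conductor-like model of acetonitrile, and eight of ten stay within 0.9 kcal/mol of that; against a gap's 0.4 kcal/mol, a barrier's own median move is 0.5 kcal/mol: more, but not twice as much; none of these numbers says how accurate the continuum model is.

This pair's own move of the gap, 0.0 kcal/mol, lies within the 0.9 kcal/mol that covers eight cases of ten; the propyl member has the lower barrier in the gas phase and in the conductor-like model of acetonitrile alike: the order holds.

How often such an estimate holds was counted on some computed cases of the class; for further cases it may hold less often.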